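`c1ccc([C:4]2=[N:3][C@@H:9](c3ccncc3)[CH2:5]2)cc1`

Both reactions open the same four-membered ring. The ring consists of C4, N3, C9 and C5. A phenyl group stands on C4, C4-N3 is drawn as a double bond, C5 is a methylene carbon, and C9 carries one hydrogen and one further group. In this step C5-C9 breaks, C5-C4 rises to a double bond, N3-C9 rises to a double bond and C4-N3 drops to a single bond. The ring thus becomes an open chain with a methylene end on C4.

The one difference is the further group on C9: a 4-pyridyl group in `c1ccc([C:4]2=[N:3][C@@H:9](c3ccncc3)[CH2:5]2)cc1` and a trifluoromethoxy group in `FC(F)(F)O[C@H:9]1[CH2:5][C:4](c2ccccc2)=[N:3]1`. The 4-pyridyl group is bound to C9 through a ring carbon, the trifluoromethoxy group through oxygen. C9 is one end of the breaking bond, and the change therefore sits directly on an atom that loses a bond. What does this exchange do to the height of the barrier? How far has the breaking bond come at each transition state, and what charge sits on its two ends? Where does each reaction end?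

The level is ωB97M-V/def2-TZVP//B3LYP-D3(BJ)/def2-SVP in the gas phase and the energies are given in electronic energy, unless something else is named; a barrier is counted from the reactant at its lowest located minimum. For the opening of the ring, from the trifluoromethoxy member to the 4-pyridyl member the barrier in electronic energy above the reactant at its lowest located minimum at ωB97M-V/def2-TZVP//B3LYP-D3(BJ)/def2-SVP in the gas phase goes up by 1.9 kcal/mol, from 30.6 kcal/mol to 32.5 kcal/mol.

The transition states come next, and the bond to ask about is C5-C9, the one that bears the change at its C9 end. Bond orders are Wiberg bond orders in the IAO basis and charges are IAO charges, at B3LYP-D3(BJ)/def2-SVP. How far has this bond come in each member? The share of its change in bond order that C5-C9 has made at the transition state of the trifluoromethoxy member, 47%, and that at the transition state of the 4-pyridyl member, 45%, are about the same. As for the place of the saddle point on the path, the transition state is central in both members.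

The two ends of the breaking bond can now be taken in turn. At the carbon that carries the varied group, the charge on C9 at the transition state of the 4-pyridyl member, 0.04 e, is more negative than that at the transition state of the trifluoromethoxy member, 0.21 e. At the methylene end, the charge on C5 at the transition state of the trifluoromethoxy member, -0.37 e, is more negative than that at the transition state of the 4-pyridyl member, -0.34 e.

The products are the open chains `[CH2:5]=[C:4](/[N:3]=[CH:9]/c1ccncc1)c1ccccc1` and `[CH2:5]=[C:4](/[N:3]=[CH:9]/OC(F)(F)F)c1ccccc1`, each with the varied group on C9. For the balance between ring and chain, the reaction energy in electronic energy between the separate, relaxed molecules of the two sides at ωB97M-V/def2-TZVP//B3LYP-D3(BJ)/def2-SVP in the gas phase for the trifluoromethoxy member, -1.8 kcal/mol, and that for the 4-pyridyl member, -1.3 kcal/mol, are about the same. The level that gave the optimised structures has its own pair of barriers: the barrier in electronic energy above the reactant at its lowest located minimum at B3LYP-D3(BJ)/def2-SVP in the gas phase for the 4-pyridyl member, 28.2 kcal/mol, is higher than that for the trifluoromethoxy member, 27.1 kcal/mol.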